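`C[O:9][C@H:3](N)[CH2:2][OH:6]`

A methoxy group and an amino group sit on the same carbon, C3, and a hydroxyl group sits on the neighbouring methylene carbon, C2, in the step `C[O:9][C@H:3](N)[CH2:2][OH:6]>>C[O:9][CH2:2][C@H:3](N)[OH:6]`. What changes in this step is this: two carbon-oxygen bonds form and two carbon-oxygen bonds break; the class of this step holds steps that start from one molecule, taken from two public data sets and computed anew, that share one pattern of such changes with it. The sorting looks at the changing bonds and at which of them share an atom, at nothing beyond in the molecule; the members hold up to 9 non-hydrogen atoms. The reactant is a two-carbon chain: C3 bears the amino nitrogen, one hydrogen and O9, the oxygen that links it to the methyl carbon; C2 bears two hydrogens and O6, the oxygen of the hydroxyl group. C3 has four different substituents, and the drawing gives it a defined configuration. No formal charge is drawn on any atom. O6 also bears its hydrogen and O9 its methyl group, so each reacting oxygen has one partner outside the four reacting atoms. On the side of O9, C3-O9 breaks and C2-O9 forms; on the side of O6, C2-O6 breaks and C3-O6 forms. At the saddle point C2, C3, O6 and O9 form a ring of four atoms. In the product, `C[O:9][CH2:2][C@H:3](N)[OH:6]`, the new bonds put the methoxy group on the methylene carbon C2 and the hydroxyl group on C3, beside the amino group. On geometries from B3LYP-D3(BJ)/def2-SVP throughout: electronic energies in the gas phase, with barriers from the minimum at the reactant end of the path. -5.4 kcal/mol: by so much this step's barrier moves from M06-2X/def2-TZVP, 83.7 kcal/mol, to ωB97M-V/def2-TZVP, 78.3 kcal/mol. Among the 127 steps of its class computed alike the median move is -5.4 kcal/mol; between -6.3 kcal/mol and -3.8 kcal/mol lie eight of ten: this step lies inside that span. What carries over to a next step computed alike is the barrier at M06-2X/def2-TZVP plus the class's median, with an allowance of 1.6 kcal/mol, as an estimate of the barrier at ωB97M-V/def2-TZVP: in the class itself that held for eight of ten or more of the steps. This step's own barriers, 83.7 kcal/mol at M06-2X/def2-TZVP and 78.3 kcal/mol at ωB97M-V/def2-TZVP, differ by 5.4 kcal/mol; the class's median added gives a sum of 78.3 kcal/mol, 0.0 kcal/mol away: within the allowance. This step is one of the 127 steps counted.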